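The structures of this case are drawn as follows: `[CH:4](/Cn1c(c2nccnc2n(c1=O)C)=O)=[CH:3]/C(=O)OC.[CH:2]1=[CH:6]C[CH:7]=[CH:8]1.c1(cc(C(F)(F)F)cc(NC(=S)Nc2cc(C(F)(F)F)cc(c2)C(F)(F)F)c1)C(F)(F)F>>[CH:8]1[C@H:7]2C[C@@H:6]([CH:2]=1)[C@@H:3]([C@@H:4]2Cn1c(=O)c2nccnc2n(c1=O)C)C(OC)=O.C(F)(c1cc(NC(Nc2cc(C(F)(F)F)cc(c2)C(F)(F)F)=S)cc(c1)C(F)(F)F)(F)F`. The reaction is a Diels-Alder reaction of an unsaturated carbonyl compound with a thiourea beside it.

On the left, C3 and C4 are joined by a double bond. C3 carries the ester group, and C4 carries a methylene group tied to a ring nitrogen of the fused heterocycle. In the ring of the cyclopentadiene, C7-C8 and C2-C6 are drawn double and C8-C2 is drawn single. On the right, C4 is bonded to C7 and C3 is bonded to C6. Thus C4-C7 and C3-C6 form, while C3-C4, C7-C8 and C2-C6 each drop to a single bond and C8-C2 becomes double. The diaryl thiourea is drawn the same on both sides.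

The forecaster was given the drawings, the changing bonds, the method and the questions, and no number. The forecaster reasoned that the ester group would polarise the alkene and make C4 the more electrophilic end. The diene should then attack C4 first. The forecaster assumed that the diaryl thiourea would bind the ester carbonyl and that this should widen the difference between the two new bonds. The heterocycle-bearing methylene group should hinder the C4 end, and the forecaster judged that this would partly offset the polarisation. The forecaster concluded that C4-C7 would be the shorter new bond at the transition state and that C3-C6 would be the longer.

For the barrier, the forecaster pictured a simple acrylate as the reference. The cis arrangement should twist the ester out of full conjugation and impede the approach, and that should raise the barrier. Activation by the thiourea should recover part of that rise. The forecaster also reasoned that the energy of association would give no help, so that the barrier should be larger than one counted from separated partners.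

OrbMol v2 (a neural network potential) supplied both energies and geometries. The potential aims to copy ωB97M-V with def2-TZVPD. Energies and geometries both include a correction from a small network taught on like steps at the potential's target DFT level. Barriers are counted from the minimum at the start of the path, in gas-phase electronic energy; at the start of the path the molecules form a single complex.

The calculation puts the step at an 18.3 kcal/mol barrier. The blind forecast of 19.0 kcal/mol for the barrier ended up 0.7 kcal/mol too high. The step also carries a reaction energy of -24.1 kcal/mol between the minima at either end, the products staying together as one complex. The product holds the new bonds, with a C4-C7 distance of 1.56 Å in the path's last minimum and a C3-C6 distance of 1.57 Å at the end of the path. Just one starting conformer and arrangement of the partners was followed.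

Now the saddle point itself. The bond orders are Wiberg values, from GFN2-xTB. Among the bonds of the reactants, those drawn double appear as C3-C4 with a bond order of 1.45 in the transition state, C7-C8 with a bond order of 1.42 and C2-C6 with a bond order of 1.49. The one drawn single in the cyclopentadiene appears as C8-C2 with a bond order of 1.41.

One of the new bonds shows C4-C7 with a bond order of 0.39 and a C4-C7 distance of 2.10 Å at the saddle point. The guess of 2.11 Å for C4-C7 ended up 0.01 Å too long. The other shows C3-C6 with a bond order of 0.25 and a C3-C6 distance of 2.34 Å in the transition state. The guess of 2.42 Å for C3-C6 lay 0.08 Å too long. Not drawn is a hydrogen bond at all three points, from a hydrogen on nitrogen of the diaryl thiourea to a carbonyl oxygen (four bonds from C4). The drawing leaves out a hydrogen bond from another hydrogen on nitrogen of the diaryl thiourea to a carbonyl oxygen (two bonds from C3), present at all three points. The carbonyl group on the alkene lies away from the diene (exo), and the other approach is not told here.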